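The groups at the reacting atoms can be read straight off the drawing: `CC[CH2:6][C:4]1([Se@@:9](C)=[O:3])CCC1>>CC[CH:6]=[C:4]1CCC1.C[Se:9][OH:3]`. As drawn, from left to right, this step is a selenoxide syn elimination. Se9 carries a methyl group and O3, drawn doubly bonded to it, and is also joined to C4. Se9 is drawn with a defined configuration. C4 belongs to a four-membered carbon ring, and its remaining bond runs to C6. C6 stands outside that ring and bears an ethyl group and two hydrogens, one of them named H6. H6 passes from C6 to O3: H6-C6 breaks and H6-O3 forms. C4-Se9 breaks, and Se9 leaves with its methyl group and O3. C6-C4 rises to a double bond, which gives the alkene `CC[CH:6]=[C:4]1CCC1`, with the ethyl group on C6 and the ring on C4. The other product, `C[Se:9][OH:3]`, has Se9 bound to its methyl group and singly bound to the oxygen, which now carries H6. The geometries are those optimised in the gas phase, and a solvent model enters by single-point energies on them; the barriers told here are electronic energies, all at B3LYP-D3(BJ)/def2-SVP; a barrier is counted from the reactant at its lowest located minimum. This step's barrier is 23.1 kcal/mol in a conductor-like polarizable continuum model of acetonitrile and 22.7 kcal/mol in the SMD (solvation model based on density) continuum model of acetonitrile: the change of model shifts the barrier by -0.4 kcal/mol. Taking the 148 counted steps of the class together, the shift of the barrier has -0.4 kcal/mol as its median and -0.7 kcal/mol to -0.1 kcal/mol as the span of eight in ten; this step belongs to those counted and lies within that span. If a further step of this class is in question, the barrier in the SMD model of acetonitrile is estimated as the one in the conductor-like model of acetonitrile less 0.4 kcal/mol; the margin on that is 0.3 kcal/mol (so far does the span reach from its median); the margin is as wide as the shift scatters in the class and says nothing of a model's accuracy; more than half of the median shift is margin here (0.3 kcal/mol of 0.4 kcal/mol): the direction carries to a further step, the size much less so. Put to this step, the rule gives 23.1 kcal/mol less 0.4 kcal/mol, or 22.7 kcal/mol: to the tenth the barrier computed in the SMD model of acetonitrile; had nothing been taken off, 0.4 kcal/mol would lie between the two. On the same geometries the more reliable ωB97M-V/def2-TZVP puts this step's gas-phase barrier 8.1 kcal/mol higher than B3LYP-D3(BJ)/def2-SVP does.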